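How high is the barrier for swinging the aryl ring past the fused heterocycle in this aldehyde? Here is the drawing: `O=[CH:9][c:6]1n2ccsc2[n:5][c:3]1-[c:1]1[c:4]([F:8])c([N+](=O)[O-])cc[cH:7]1`. The moving part is the single bond C3-C1, which joins an imidazothiazole core to a benzene ring. No bond forms or breaks: this is a biaryl-type turn through the plane. Start and end are drawn alike, and only the sense of the twist tells them apart. Energies and structures come from the neural network potential OrbMol v2.

Now a walk around the drawing. The core holds sulfur in one ring and a nitrogen at the ring fusion, while C3, C6 and N5 all belong to the other ring. The benzene ring holds C1, C4 and C7, and its nitro group sits on the carbon beside C4. Next to the axis, C4 bears a fluorine, C7 bears a hydrogen, C6 bears an acyl carbon and N5 is bare. That acyl carbon is an aldehyde carbon carrying H9, F8 sits on C4, and H7 sits on C7.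

The drawing leaves plenty open, and I want these answered in turn. Which atoms meet as the rings pass each other? How far do the ring planes swing? How tight are the contacts on each edge at the top? Does the hinge itself give way, in the axis bond or in the angle at C3? And is the finish level with the start?

Begin with the passage. At the top C6 faces C7 and N5 faces C4. The angle between the two ring planes moves from about 55° through 0° at the top to about 55°. The dihedral angle C6-C3-C1-C4 measures 180° at the top. Next, the edges. Where C6 passes C7, H9···H7 closes to 1.79 Å at the top. On the edge where N5 faces C4, the closest contact at the top is N5···F8 at 2.58 Å. Then the hinge. C3-C1 is 1.48 Å at the top, against 1.47 Å at the outset and 1.47 Å at the finish. The angle N5-C3-C1 reads 119° at the top, against 122° at the outset and 122° at the finish.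

Before the energies, a note on where they come from. The potential was fitted to ωB97M-V with def2-TZVPD. And a note on how to read them. Counting starts at the first minimum, in gas-phase electronic energy, except where stated. The path crosses a saddle point 5.8 kcal/mol above the start in electronic energy, and the free energy profile carries a barrier of 6.4 kcal/mol in free energy at 298 K, Grimme's treatment of low modes. The path was traced from one initial conformer. End minus start comes to 0.0 kcal/mol in electronic energy, and the two count as level. Likewise, the free energy of the step at 298 K comes to 0.0 kcal/mol. One last line for my notes concerns the route. Only this passage was computed, not the one that brings C6 past C4.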